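`COc1ccccc1[C:3]1=[C:2](C#N)[C@H:5]2O[C@@H:9]1[CH:6]=[CH:1]2>>COc1ccccc1[C:3]#[C:2]C#N.o1[cH:5][cH:1][cH:6][cH:9]1`

`CC(C)(C)[C:3]1=[C:2](C#N)[C@@H:5]2O[C@H:9]1[CH:6]=[CH:1]2>>CC(C)(C)[C:3]#[C:2]C#N.o1[cH:5][cH:1][cH:6][cH:9]1`

The two reactions drawn here belong to one class: read from left to right, each is a retro-Diels-Alder loss of an alkyne from a 7-oxanorbornadiene to a furan.

The 2-methoxyphenyl member and the tert-butyl member share one bicyclic core. Each reactant is a six-membered carbon ring spanned by a single oxygen bridge. The bridge oxygen joins C5 and C9, and each of these two atoms carries one hydrogen. C5 is also bonded to C1 and C2, and C9 to C3 and C6. The ring holds two double bonds, one between C2 and C3 and the other between C1 and C6, and C2 bears a cyano group.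

In both reactions two bonds break, C5-C2 and C9-C3, and no bond forms between atoms that were apart in the reactant. Among the bonds that remain, C3-C2 rises to a triple bond, C5-C1 and C6-C9 each rise to a double bond, and C1-C6 drops to a single bond.

The one group that is changed sits on C3, an atom that loses its bond to C9. In the 2-methoxyphenyl member it is a benzene ring with a methoxy group on the carbon next to the point of attachment; in the tert-butyl member it is a carbon bearing three methyl groups.

One product, the same in both reactions, is furan, whose ring consists of C5, C1, C6, C9 and the bridge oxygen. The other is an alkyne with the cyano group on C2 and the varied group on C3.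

For either member a barrier is the height above the reactant at its lowest located minimum; a gap is called only where it is larger than 1.0 kcal/mol; every barrier below is an electronic energy at B3LYP-D3(BJ)/def2-SVP; one set of geometries, from the gas phase, serves both media.

The 2-methoxyphenyl member's barrier stands at 33.4 kcal/mol and the tert-butyl member's at 31.5 kcal/mol in the gas phase: the tert-butyl member has the lower barrier, by 1.9 kcal/mol.

For the 2-methoxyphenyl member the barrier in a conductor-like polarizable continuum model of toluene is 33.2 kcal/mol, for the tert-butyl member it is 31.3 kcal/mol; between the two lies a gap of 1.9 kcal/mol, the tert-butyl member being the lower.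

The 2-methoxyphenyl member's barrier moves by -0.2 kcal/mol from the gas phase to the conductor-like model of toluene, the tert-butyl member's by -0.2 kcal/mol: taken as the tert-butyl member's barrier less the 2-methoxyphenyl member's, the gap is -1.9 kcal/mol before the change and after, the same to the tenth.

Over 202 counted pairs, made of 157 reactions of this class, 0.1 kcal/mol is the median size of a barrier's move and 0.1 kcal/mol that of a gap's; eight of ten gaps move by 0.2 kcal/mol or less; of the 95 pairs whose gap is called in the gas phase, the order in the conductor-like model of toluene is the same in 93, the reverse in none and too close to call in 2; this pair is one of those counted.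

Where a further pair of the class comes in, the gap in the gas phase carries over to the conductor-like model of toluene as it is, within 0.2 kcal/mol in eight cases of ten; a single barrier moves no further here than a gap: 0.1 kcal/mol in the median against 0.1 kcal/mol; these numbers leave aside how near the continuum model comes to the truth.

This pair's gap moves by 0.0 kcal/mol, within the allowance of 0.2 kcal/mol; the order of the two holds, with the tert-butyl member the lower in the gas phase as in the conductor-like model of toluene.

How often such an estimate holds was counted on some computed cases of the class; for further cases it may hold less often.

Outside that comparison, on the same geometries, the more reliable ωB97M-V/def2-TZVP gives gas-phase barriers of 40.5 kcal/mol for the 2-methoxyphenyl member and 39.0 kcal/mol for the tert-butyl member.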